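In `C[n:1]1[n:7][n:4][c:9](-c2ccc(-c3ccccc3)cc2)[n:2]1>>C[N-:1][N+:2]#[C:9]c1ccc(-c2ccccc2)cc1.[N:7]#[N:4]` the bonds that have to break are C9-N4 and N1-N7, and the two bonds that end up drawn as triple bonds are C9-N2 and N7-N4.

The step drawn here, read from left to right, is a loss of dinitrogen from a 2,5-disubstituted tetrazole to a nitrile imine.

The starting material, `C[n:1]1[n:7][n:4][c:9](-c2ccc(-c3ccccc3)cc2)[n:2]1`, is a tetrazole: a five-membered ring of four nitrogens and one carbon. Walking round the ring from the atom with the methyl group gives N1, N7, N4, C9, N2 and back to N1. Two ring atoms carry a substituent. N1 bears the methyl group. C9 bears a biphenyl group: a benzene ring joined to C9, with a second phenyl ring at the para position of that benzene ring. N7, N4 and N2 carry no substituent. N2 stands between C9 and N1, so it is the direct neighbour of both substituted atoms. N7 and N4 are the adjacent pair on the other side of the ring.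

Now take the atoms one at a time. N4 parts from C9 and N7 parts from N1, and these two nitrogens stay bonded to each other. C9 parts from N4 and keeps N2. N1 parts from N7 and keeps N2. N2 has neither of the two breaking bonds. Cutting C9-N4 and N1-N7 opens the ring at two places and frees the N7-N4 unit, which leaves as `[N:7]#[N:4]`, with N7-N4 drawn as a triple bond.

The remaining atoms stay in one molecule, the nitrile imine `C[N-:1][N+:2]#[C:9]c1ccc(-c2ccccc2)cc1`. It is an open chain that runs from the methyl group through N1 and N2 to C9 and on to the biphenyl group. N1 is drawn with a formal negative charge, N2 with a formal positive charge, and C9-N2 is drawn as a triple bond. The methyl group stays on N1, and the biphenyl group stays on C9. No hydrogen moves, and the methyl carbon and the carbons of the biphenyl group keep their bonds as drawn. One reactant gives two products.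

Counted from the minimum at the reactant end of the path, the energies are electronic, at B3LYP-D3(BJ)/def2-SVP in the gas phase; how far a bond has come is measured by the share made of its change in Wiberg bond order from end to end of the path.

43.9 kcal/mol up to the saddle point, +25.3 kcal/mol from end to end of the path.

The saddle point in numbers: C9-N4 1.83 Å (bond order 0.50) and N1-N7 2.15 Å (bond order 0.33).

The 74 steps of its class, computed alike, have a median of 68% for how far the two breaking bonds have come at the saddle point, and eight of ten lie between 67% and 71%; here it is 69% on the mean: this step lies inside that span.

Cut in two at their median reaction energy, +20.4 kcal/mol, these steps part so: the less uphill half has its saddle points at a median of 68%, the other half at 69%: in this class the two halves do not part clearly; this step is of the more uphill half.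

Its class beside two others computed alike, in the order of their median reaction energies; each gives that median and the median of how far the bonds have come at the saddle points: 65 steps of the kind a loss of carbon dioxide from a dioxazolone to an isocyanate (the Lossen type): -46.0 kcal/mol, 45%; 53 steps of the kind a [2+2] cycloaddition of a ketene with an alkene to a cyclobutanone: -28.4 kcal/mol, 41%; this step's own class, 74 steps: +20.4 kcal/mol, 68%.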